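`C[C@]1(C2CC2)C[C@H:7]2[N:8]=[N:6][C@:4]1(C)[N:3]=[N:9]2`

The bonds to be made and broken lie among the labelled atoms C4, N3, N9, C7, N8 and N6 of this reaction: `C[C@]1(C2CC2)C[C@H:7]2[N:8]=[N:6][C@:4]1(C)[N:3]=[N:9]2>>C[C@]1(C2CC2)C[CH:7]=[N:8][N:6]=[C:4]1C.[N:9]#[N:3]`. As drawn, from left to right, this step is a retro-Diels-Alder loss of dinitrogen from the bicyclic adduct of an azine and an alkene.

The reactant, `C[C@]1(C2CC2)C[C@H:7]2[N:8]=[N:6][C@:4]1(C)[N:3]=[N:9]2`, is a bicycle with C4 and C7 as its bridgeheads. Three bridges of two atoms each join them. N3 and N9 form one bridge, with a double bond between them, and N6 and N8 form a second, also doubly bonded. The third is a carbon pair: a methylene group attached to C7 and a quaternary carbon attached to C4. Any two of the bridges, with the bridgeheads, make a six-membered ring. C4 bears a methyl group and C7 bears one hydrogen. The quaternary carbon carries a second methyl group and a cyclopropyl group, and these stand on no labelled atom. Both methyl groups and the cyclopropyl ring are drawn unchanged on the two sides of the arrow.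

The bridge of N3 and N9 is the one that departs. C4-N3 breaks at one bridgehead, and N9-C7 breaks at the other. Two bonds break, and no bond forms between atoms that were apart in the reactant. N3-N9 rises to a triple bond, which gives dinitrogen, `N#N`. In the two-atom bridge that stays, N8-N6 drops to a single bond. C4-N6 rises to a double bond, and C7-N8 rises to a double bond.

In `C[C:4]1=[N:6][N:8]=[CH:7]C[C@]1(C)C1CC1` the bicycle has given way to one six-membered ring, in which C4 now bears its methyl group and C7 its hydrogen, each at a new carbon-nitrogen double bond. C4 and C7 are stereocentres as drawn in the reactant, and neither is one in this product.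

Counted from the reactant at its lowest located minimum; in this class one molecule passes through the saddle point; all at B3LYP-D3(BJ)/def2-SVP, geometries and harmonic frequencies too, as an ideal gas at 298.15 K and 1 atm. A Gibbs free energy of activation adds to the electronic barrier the changes in zero-point energy, thermal enthalpy and, times minus the temperature, entropy. The barrier goes from 9.9 kcal/mol in electronic energy to 7.7 kcal/mol in free energy: by -2.2 kcal/mol. By itself the entropy term is -0.7 kcal/mol: on one molecule's way to the saddle point, translation and nearly all rotation stay as they were. 214 reactions of the class are counted: their median correction is -2.2 kcal/mol, and four of five run from -2.4 kcal/mol to -1.9 kcal/mol; here it lies inside that range. Taking 2.2 kcal/mol off the electronic barrier of each of these reactions gave the one in free energy to within 0.3 kcal/mol in at least four cases in five: the margin to keep. Here: 9.9 kcal/mol less 2.2 kcal/mol leaves 7.7 kcal/mol, against 7.7 kcal/mol computed: 0.0 kcal/mol apart, inside the margin.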